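Given `C([C@@]1(c2n3[n:3]cnc(N)c3cc2)O[C@@H]([C@H]([C@H]1O)O)CO)(C)=O.C[CH2:8][Br:7]>>O=C([C@]1(c2n3c(c(N)nc[n+:3]3[CH2:8]C)cc2)[C@@H]([C@@H]([C@@H](CO)O1)O)O)C.[Br-:7]`, the forecaster reasoned that two neutral partners should become a cationic ring and a bromide ion. The step is an SN2 attack on an alkyl halide by the ring nitrogen of a pyridine-type heteroarene. Two bonds change: N3-C8 forms and C8-Br7 breaks. The forecaster expected the separating charges to be costly until bromide had largely departed, and it reasoned that this cost should weigh on the barrier. N3 was thought to be a fairly good nucleophile for a ring nitrogen, since the amino group and the fused five-membered ring should donate into the system. The forecaster expected the quaternary sugar carbon and its acetyl group to hamper the approach to N3. The methyl group on the primary carbon C8 was thought to hinder the backside approach as well. The forecaster reasoned that some relief might come from a sugar hydroxyl group leaning toward the departing bromide. The forecaster thought the polar substrate could ease the growing dipole too. The forecaster expected the binding of the two partners to add somewhat to the barrier. The forecaster judged the barrier from the balance of these effects. The forecaster expected C8-Br7 to be stretched well beyond its normal length. The forecaster expected N3-C8 to be somewhat longer than its final length but substantially formed.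

Energies and coordinates stem from OrbMol v2, which is a neural network potential. The scale is gas-phase electronic energy, from the partners' complex, except where stated. The step has a barrier of 46.4 kcal/mol. The blind forecast of 29.0 kcal/mol for the barrier lies 17.4 kcal/mol under the calculated value. The barrier belongs to one starting conformer.

The geometry comes next, with the carbon-bromine bond. The optimised reactant has C8-Br7 measuring 1.96 Å at the path's start. The saddle point shows C8-Br7 of length 2.65 Å at the saddle point. The guess of 2.55 Å for C8-Br7 is 0.10 Å shorter than the calculated value. Charges and Wiberg bond orders were taken from GFN2-xTB. In these terms the saddle point carries C8-Br7 with a bond order of 0.38 in the transition state, beside N3-C8 with a bond order of 0.46. The nitrogen-carbon bond remains. The computed product has N3-C8 measuring 1.51 Å at the product end of the path. The saddle point has an N3-C8 length of 1.88 Å at the transition state. The forecast of 2.05 Å for N3-C8 is 0.17 Å longer than the calculated value. The potential was built to copy ωB97M-V in def2-TZVPD.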